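`[CH:3]#[N+:9][O-:4].C1C[C:7](=[O:1])C1`

The bonds to make are C3-O1 and O4-C7, and you can read them off the reaction as drawn: `[CH:3]#[N+:9][O-:4].C1C[C:7](=[O:1])C1>>C1C[C:7]2(C1)[O:4][N:9]=[CH:3][O:1]2`. As drawn, from left to right, this step is a 1,3-dipolar cycloaddition of a nitrile oxide to a carbonyl group.

What stands on each side? On the left, C3 carries one hydrogen and a triple bond to N9, and N9 carries O4. In the other molecule, C7 is the carbonyl carbon of a four-membered ring, with a double bond to O1. On the right, C7, O4, N9, C3 and O1 make a five-membered ring, and C7 remains a member of the four-membered ring. C3-N9 is drawn double there. O1-C7 drops to a single bond.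

Now the open questions. How high is the pass between these two ends? And when you quote its height, what exactly are you quoting: does this saddle point have one number, or several?

Let us fix the convention: the level is ωB97M-V/def2-TZVP//B3LYP-D3(BJ)/def2-SVP in the gas phase and the energies are given in electronic energy, unless something else is named; a barrier is counted from the separated molecules. For the saddle point, the calculation finds a barrier in electronic energy above the separated molecules at ωB97M-V/def2-TZVP//B3LYP-D3(BJ)/def2-SVP in the gas phase that comes to 16.4 kcal/mol.

Is that the height to quote? Take the next kind of energy. Zero-point energy is the vibrational energy that a molecule keeps even in its lowest vibrational state. With that term included, you arrive at a barrier in electronic energy with zero-point energy above the separated molecules at ωB97M-V/def2-TZVP//B3LYP-D3(BJ)/def2-SVP in the gas phase that comes to 18.3 kcal/mol. Going from electronic energy to electronic energy with zero-point energy at B3LYP-D3(BJ)/def2-SVP in the gas phase raises the barrier, counted from the separated molecules, by 1.9 kcal/mol.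

What about enthalpy? Here you have a barrier in enthalpy above the separated molecules at ωB97M-V/def2-TZVP//B3LYP-D3(BJ)/def2-SVP in the gas phase that comes to 17.0 kcal/mol. Going from electronic energy to enthalpy at B3LYP-D3(BJ)/def2-SVP in the gas phase moves the barrier, counted from the separated molecules, by 0.6 kcal/mol, which counts as about the same.

Now free energy. The harmonic treatment gives a barrier in free energy (harmonic, 1 atm) above the separated molecules at ωB97M-V/def2-TZVP//B3LYP-D3(BJ)/def2-SVP in the gas phase that comes to 29.9 kcal/mol. Going from electronic energy to free energy (harmonic, 1 atm) at B3LYP-D3(BJ)/def2-SVP in the gas phase raises the barrier, counted from the separated molecules, by 13.5 kcal/mol.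

And the low modes? Treat them after Grimme and the saddle point stands at a barrier in free energy (low modes after Grimme, 1 atm) above the separated molecules at ωB97M-V/def2-TZVP//B3LYP-D3(BJ)/def2-SVP in the gas phase that comes to 29.5 kcal/mol. Going from electronic energy to free energy (low modes after Grimme, 1 atm) at B3LYP-D3(BJ)/def2-SVP in the gas phase raises the barrier, counted from the separated molecules, by 13.1 kcal/mol.

The last choice is the standard state. For the harmonic treatment, you now have a barrier in free energy (harmonic, 1 M) above the separated molecules at ωB97M-V/def2-TZVP//B3LYP-D3(BJ)/def2-SVP in the gas phase that comes to 28.0 kcal/mol. With the low modes after Grimme, the figure is a barrier in free energy (low modes after Grimme, 1 M) above the separated molecules at ωB97M-V/def2-TZVP//B3LYP-D3(BJ)/def2-SVP in the gas phase that comes to 27.6 kcal/mol.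

Where does the step lead? The step has a reaction energy of -31.9 kcal/mol in electronic energy between the minima at the two ends of the path at ωB97M-V/def2-TZVP//B3LYP-D3(BJ)/def2-SVP in the gas phase. It also has a reaction energy of -24.3 kcal/mol in electronic energy between the minima at the two ends of the path at B3LYP-D3(BJ)/def2-SVP in the gas phase.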